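The reagent `C[N-:8][N+:5]#[C:3]C(F)(F)F` carries a trifluoromethyl group on C3 and a methyl group on N8, and it is the same in both reactions. The alkene `[CH2:2]=[C:9](COC)C(=O)OC` bears an ester group and a methoxymethyl group on C9, while its methylene end, C2, bears no substituent. For this methoxymethyl member the step is drawn as `C[N-:8][N+:5]#[C:3]C(F)(F)F.COC[C:9](C(=O)OC)=[CH2:2]>>COC[C@:9]1(C(=O)OC)[C:3](C(F)(F)F)=[N:5][N:8](C)[CH2:2]1`. Two bonds form, C3-C9 and N8-C2, and they close a ring of five atoms. The acetoxy member differs at one place, with the alkene `[CH2:2]=[C:9](OC(C)=O)C(=O)OC`: an oxygen now stands directly on C9, where the other alkene has a saturated carbon with its ether oxygen one atom away. The change therefore sits on an atom that gains a bond.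

The forecaster pictured C3 as the electrophilic end of the reagent. It reasoned that the lone pair of the acetoxy oxygen would conjugate with the double bond. It argued that this lone pair would push density onto C2 rather than onto C9. That polarisation should run in the wrong sense for the forming C3-C9 bond. The forecaster expected the stabilisation to be lost as C9 became tetrahedral. The forecaster assumed no such conjugation of the ether oxygen in the methoxymethyl member. The forecaster concluded that the methoxymethyl member would have the lower barrier, and it guessed a figure for the gap.

Energies are given in electronic energy at ωB97M-V/def2-TZVP//B3LYP-D3(BJ)/def2-SVP in the gas phase and a barrier is counted from the separated molecules, unless something else is named. On the direction of the effect: the blind forecast that the methoxymethyl member would have the lower barrier holds: the barrier in electronic energy above the separated molecules at ωB97M-V/def2-TZVP//B3LYP-D3(BJ)/def2-SVP in the gas phase for the methoxymethyl member, 3.6 kcal/mol, is lower than that for the acetoxy member, 4.7 kcal/mol. The blind forecast of 2.0 kcal/mol for the gap by which the methoxymethyl member would lie below the other, both barriers taken in electronic energy above the separated molecules at ωB97M-V/def2-TZVP//B3LYP-D3(BJ)/def2-SVP in the gas phase, came out 0.9 kcal/mol too large, which counts as a hit. With the acetoxy group on C9 exchanged for the methoxymethyl group, the barrier in electronic energy above the separated molecules at ωB97M-V/def2-TZVP//B3LYP-D3(BJ)/def2-SVP in the gas phase of the methoxymethyl member lies 1.1 kcal/mol below that of the acetoxy member.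

The transition states come next. The bond orders are of Wiberg's kind, in the IAO basis and the charges are IAO charges, at B3LYP-D3(BJ)/def2-SVP. The transition state is early in both members. The varied group stands on C9, the atom to examine now. In the calculation, the charge on C9 at the transition state of the methoxymethyl member, -0.06 e, is more negative than that at the transition state of the acetoxy member, 0.12 e. At the methylene end, the two transition states have C2 with a charge of -0.25 e at the transition state of the methoxymethyl member and C2 with a charge of -0.27 e at the transition state of the acetoxy member. Turning to the forming bonds, at the transition state of the methoxymethyl member, N8-C2 and C3-C9 are about equally far along. The two members are about the same in the mean share of their change in bond order that the two forming bonds have made, the charge on C3, the charge on N8 and the synchronicity, all at the transition state.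

As for where the step ends, the reaction energy in electronic energy between the separate, relaxed molecules of the two sides at ωB97M-V/def2-TZVP//B3LYP-D3(BJ)/def2-SVP in the gas phase for the acetoxy member, -71.8 kcal/mol, is higher than that for the methoxymethyl member, -72.9 kcal/mol. One further comparison concerns the same two barriers: the barrier in electronic energy above the separated molecules at B3LYP-D3(BJ)/def2-SVP in the gas phase for the acetoxy member, -1.8 kcal/mol, and that for the methoxymethyl member, -2.6 kcal/mol, are about the same.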